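`Fc1ccccc1[C:1]#[N+:6][S-:7].c1coc([C:3]#[CH:9])c1>>Fc1ccccc1-[c:1]1[n:6][s:7][cH:9][c:3]1-c1ccco1`

`c1ccc([C:1]#[N+:6][S-:7])cc1.c1coc([C:3]#[CH:9])c1>>c1ccc(-[c:1]2[n:6][s:7][cH:9][c:3]2-c2ccco2)cc1`

Taken from left to right as drawn, each of the two reactions is a 1,3-dipolar cycloaddition of a nitrile sulfide to an alkyne.

One change separates the two: the 2-fluorophenyl member carries a 2-fluorophenyl group on C1, where the phenyl member carries a phenyl group. That is a fluorine in place of a hydrogen at one ring position.

Left-hand side, both members: two molecules. One is the nitrile sulfide, the chain C1, N6, S7, with C1-N6 drawn as a triple bond, a formal plus charge on N6 and a formal minus charge on S7. The other is the alkyne, with C3-C9 drawn as a triple bond, a furan ring on C3 and a hydrogen on C9.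

Right-hand side, both members: one molecule with a five-membered ring. Its atoms, read round the ring, are C1, N6, S7, C9 and C3, and C3 closes back onto C1.

New on this side: C1-C3 forms and S7-C9 forms. No drawn bond breaks outright. C1-N6 and C3-C9 are no longer triple and stand as ring bonds, and the two formal charges are gone.

Position of the changed group: it sits on C1 on both sides, directly on an atom whose bonds change. On the right-hand side, C1 is the ring carbon that holds the new bond to C3. The fluorine itself is further off, on the aryl ring carbon next to the one bonded to C1.

Both reaction energies are defined alike: the difference between the separate, relaxed molecules of the two sides, with the left-hand side subtracted; structures are not part of the comparison: reactants and products are those of B3LYP-D3(BJ)/def2-SVP, and so are the harmonic frequencies; reaction energies are ranked with their signs, the more negative being the lower, and not ranked at 1.0 kcal/mol or less apart; the level B3LYP-D3(BJ)/def2-SVP and the gas phase are common to the four reaction energies; in the free energies the temperature is 298.15 K and each molecule is an ideal gas at 1 atm; a product that is one molecule has less free motion than the two reactants had, and only the free energy counts that loss of entropy.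

For the reaction energy in electronic energy the calculation returns -79.8 kcal/mol for the 2-fluorophenyl member and -78.7 kcal/mol for the phenyl member; the difference comes to 1.1 kcal/mol, and the lower value belongs to the 2-fluorophenyl member.

The 2-fluorophenyl member has a reaction energy of -61.7 kcal/mol in free energy, the phenyl member one of -61.0 kcal/mol; the two differ by 0.7 kcal/mol: too close to call.

The phenyl member's reaction energy less the 2-fluorophenyl member's equals the energy of an exchange on paper, in which the phenyl member's reaction runs forwards and the 2-fluorophenyl member's backwards.

On going from electronic energy to free energy the reaction energy of the 2-fluorophenyl member shifts by +18.1 kcal/mol, the one of the phenyl member by +17.7 kcal/mol; the difference reads +1.1 kcal/mol in electronic energy and +0.7 kcal/mol in free energy and so changes by 0.4 kcal/mol.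

The count for this class covers 434 pairs built from 325 reactions: signs aside, the median is 17.2 kcal/mol for a reaction energy's shift and 0.4 kcal/mol for a difference's change, and 0.9 kcal/mol bounds the change in eight pairs out of ten; of 229 pairs with a lower member in electronic energy, that member is still the lower in free energy in 205, the other one in none, and the call is too close in 24; the pairs counted for the class include this pair.

If a further pair from the class is to be judged, carry the difference in electronic energy over unchanged; eight times out of ten the difference in free energy lies within 0.9 kcal/mol of that; of the 229 ranked pairs the ranking survives in 205; one reaction energy alone shifts by 17.2 kcal/mol in the median, at least double the 0.4 kcal/mol of a difference; what is measured is the change of the kind of energy, not the error of the harmonic treatment.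

For this pair the rule is off by 0.4 kcal/mol, a miss within the 0.9 kcal/mol that covers eight pairs in ten; in electronic energy the lower reaction energy belongs to the 2-fluorophenyl member; in free energy the call is too close.

How often such an estimate holds was counted on some computed cases of the class; for further cases it may hold less often.

On the same geometries the more reliable ωB97M-V/def2-TZVP gives electronic reaction energies of -87.9 kcal/mol for the 2-fluorophenyl member and -86.4 kcal/mol for the phenyl member.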